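`CC(C)(C)O[C:8]1=[CH:3][CH2:5][N:9]=[N:6][C@H:4]1C`

What happens to this ring when it gives up its two nitrogen atoms, and how high is the climb?

Good question; let us take it slowly and start with what sits on the ring. The reactant has six ring atoms: four carbons, C8, C3, C5 and C4, and two nitrogens, N9 and N6. C8 carries the tert-butoxy group through its oxygen and is joined by a double bond to C3, which holds one hydrogen. C4 sits next to C8, carries a methyl group and one hydrogen, and is bonded to N6. C5 is a methylene, joined to C3 on one side and to N9 on the other. N9 and N6 are joined by a double bond. So each nitrogen hangs on one carbon: N6 on the carbon with the methyl group, N9 on the methylene. Here is the whole step as drawn: `CC(C)(C)O[C:8]1=[CH:3][CH2:5][N:9]=[N:6][C@H:4]1C>>CC(C)(C)O/[C:8](=[CH:4]\C)[CH:3]=[CH2:5].[N:6]#[N:9]`. As drawn, from left to right, this step is a retro-Diels-Alder loss of dinitrogen from a 3,6-dihydropyridazine to a diene.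

Now read the changes off the two sides of the arrow. C4-N6 breaks and C5-N9 breaks, so two bonds break and the nitrogens leave as dinitrogen, with N9-N6 going from a double to a triple bond. C4-C8 rises to a double bond, C3-C5 rises to a double bond, and C8-C3 drops to a single bond. The tert-butoxy group and the methyl group stay where they are, on a chain of four carbons that is now open.

What would one expect from these structures alone? The forecaster reasoned that losing dinitrogen would give the step a very strong pull, so the transition state should come early and should resemble the reactant. The forecaster argued that C4 should bear partial radical or cationic character better than the primary position at C5, so C4-N6 should stretch ahead of C5-N9. The forecaster reasoned that the nitrogen unit would have nothing to hold it once one bond had mostly gone, and that the second bond should follow in a single stage. The forecaster judged that a ring of this size should lose dinitrogen under mild warming, and it reasoned that the ether oxygen and the methyl group would lower the barrier slightly.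

Now to the calculation. Energies are given in electronic energy at B3LYP-D3(BJ)/def2-SVP in the gas phase, unless something else is named, and a barrier is counted from the minimum at the reactant end of the path. By bond order is meant the Wiberg bond order in the IAO basis.

Take the path from the reactant end and keep your eye on the two carbon-nitrogen bonds. At 1% of the stretch of the path in which the bonds change the electronic energy at B3LYP-D3(BJ)/def2-SVP in the gas phase is 3.0 kcal/mol above the minimum at the reactant end of the path, with C4-N6 at 1.59 Å (bond order 0.88), C5-N9 at 1.54 Å (0.91).

Where does the transition state lie? The transition state comes at 27% of the stretch of the path in which the bonds change. Read the same two bonds at that point. At 27% of the stretch of the path in which the bonds change the electronic energy at B3LYP-D3(BJ)/def2-SVP in the gas phase is 9.9 kcal/mol above the minimum at the reactant end of the path, with C4-N6 at 1.87 Å (bond order 0.56), C5-N9 at 1.80 Å (0.61).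

At 27% of that stretch the path is not yet at its end: the energy there lies 42.0 kcal/mol above the minimum at the product end of the path. The step comes out at a reaction energy of -32.1 kcal/mol in electronic energy between the minima at the two ends of the path at B3LYP-D3(BJ)/def2-SVP in the gas phase.

How high is the climb to the transition state? The calculation puts it at a barrier of 9.9 kcal/mol in electronic energy above the minimum at the reactant end of the path at B3LYP-D3(BJ)/def2-SVP in the gas phase. Beside that value stands a barrier of 13.6 kcal/mol in electronic energy above the minimum at the reactant end of the path at ωB97M-V/def2-TZVP//B3LYP-D3(BJ)/def2-SVP in the gas phase. On the height, the blind forecast of 24.0 kcal/mol for the barrier in electronic energy above the minimum at the reactant end of the path at B3LYP-D3(BJ)/def2-SVP in the gas phase lies 14.1 kcal/mol over the calculated value.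

Next, the place of the transition state along the path. The blind forecast that the transition state would be early holds: judged by how far the bond changes have come, the transition state is early.

Do the two carbon-nitrogen bonds change one after the other? At the transition state, C4-N6 and C5-N9 are about equally far along. C4-N6 is half changed at 33% of the stretch of the path in which the bonds change, and C5-N9 is half changed at 35% of that stretch. The blind forecast that C4-N6 would change before C5-N9 along the path stays open: the calculation does not settle it.

That leaves the shape of the path. The forecast that the path would run in one stage holds: the path has a single stage.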